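`CO[c:7]1[cH:4][cH:5]o[cH:6]1.C1COC([CH:1]=[O:2])O1`

C6-C1 and C5-O2 are the two bonds that have to be made in `CO[c:7]1[cH:4][cH:5]o[cH:6]1.C1COC([CH:1]=[O:2])O1>>CO[C:7]1=[CH:4][C@@H:5]2O[C@H:6]1[C@H:1](C1OCCO1)[O:2]2`. No bond has to break outright. The C1-O2 double bond drops to a single bond. In the furan ring, C6-C7 drops to a single bond, C4-C5 drops to a single bond, and C7-C4 rises to a double bond. The methoxy group stays on C7, and the ring with two oxygens stays on C1. The furan oxygen stays between C5 and C6, while O2 and C1 form a new bridge across those two carbons. The step drawn here, read from left to right, is a hetero-Diels-Alder reaction of a diene with a heterodienophile. At the transition state the reacting atoms form a ring of six atoms, and the shape is endo.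

A chemist planning this step wants one number for its barrier. One saddle point, though, can be quoted as several barriers, all of them correct. Which kind of energy is being quoted? From which zero is it counted? And where does the step end up?

To begin with a convention, unless the sentence names something else, read every energy as electronic energy at ωB97M-V/def2-TZVP on geometries from B3LYP-D3(BJ)/def2-SVP in the gas phase and every barrier as measured from the separated molecules. On that reading the calculation has a 15.8 kcal/mol barrier at ωB97M-V/def2-TZVP//B3LYP-D3(BJ)/def2-SVP in the gas phase, in electronic energy, above the separated molecules. Bring in zero-point energy and the step carries a 17.7 kcal/mol barrier at ωB97M-V/def2-TZVP//B3LYP-D3(BJ)/def2-SVP in the gas phase, in electronic energy with zero-point energy, above the separated molecules. Enthalpy is the next rung, with a 16.8 kcal/mol barrier at ωB97M-V/def2-TZVP//B3LYP-D3(BJ)/def2-SVP in the gas phase, in enthalpy, above the separated molecules. For free energy the computed step carries a 31.8 kcal/mol barrier at ωB97M-V/def2-TZVP//B3LYP-D3(BJ)/def2-SVP in the gas phase, in free energy (harmonic, 1 atm), above the separated molecules. Once the low modes are handled differently, the calculation has a 32.0 kcal/mol barrier at ωB97M-V/def2-TZVP//B3LYP-D3(BJ)/def2-SVP in the gas phase, in free energy (low modes after Grimme, 1 atm), above the separated molecules. The standard state of a free energy for dissolved molecules is the fixed concentration at which every species is taken to stand. Moving to that footing, the harmonic treatment leaves a 29.9 kcal/mol barrier at ωB97M-V/def2-TZVP//B3LYP-D3(BJ)/def2-SVP in the gas phase, in free energy (harmonic, 1 M), above the separated molecules. The other treatment of the low modes, on the same footing, leaves a 30.1 kcal/mol barrier at ωB97M-V/def2-TZVP//B3LYP-D3(BJ)/def2-SVP in the gas phase, in free energy (low modes after Grimme, 1 M), above the separated molecules.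

Every one of these barriers counts from the separated molecules. The two partners can also settle into a complex, a minimum at the reactant end of the path, and that gives a second place to start. Counting from there, the calculation has a 20.4 kcal/mol barrier at ωB97M-V/def2-TZVP//B3LYP-D3(BJ)/def2-SVP in the gas phase, in electronic energy, above the complex of the two partners. Free energy from the same zero comes to a 24.6 kcal/mol barrier at ωB97M-V/def2-TZVP//B3LYP-D3(BJ)/def2-SVP in the gas phase, in free energy (harmonic, 1 atm), above the complex of the two partners. With the low modes and the standard state changed as before, the figure is a 23.4 kcal/mol barrier at ωB97M-V/def2-TZVP//B3LYP-D3(BJ)/def2-SVP in the gas phase, in free energy (low modes after Grimme, 1 M), above the complex of the two partners.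

How far apart do the two zeros lie? Counted from the complex of the two partners the barrier in electronic energy at B3LYP-D3(BJ)/def2-SVP in the gas phase is 7.7 kcal/mol higher than counted from the separated molecules. One caution: in a basis of this size each partner borrows the other's basis functions once the two are close, which lowers the complex and the transition state by a few kcal/mol against the separated molecules (basis-set superposition).

Where does the step lead once the bridge has closed? The path shows a reaction energy of 5.3 kcal/mol at B3LYP-D3(BJ)/def2-SVP in the gas phase, in electronic energy, between the minima at the two ends of the path. The step shows a reaction energy of -0.8 kcal/mol at ωB97M-V/def2-TZVP//B3LYP-D3(BJ)/def2-SVP in the gas phase, in electronic energy, between the minima at the two ends of the path.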